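`O=[C:5]=[CH:8]Cl.CC(C)(C)C[CH:1]=[O:7]`

Note to self, reading the drawing at the reacting atoms: C8 carries a chlorine and a hydrogen; C1 carries a hydrogen and a methylene group, and that methylene bears a tert-butyl group. The whole step: `O=[C:5]=[CH:8]Cl.CC(C)(C)C[CH:1]=[O:7]>>CC(C)(C)C[C@H:1]1[C@@H:8](Cl)[C:5](=O)[O:7]1`. As drawn, from left to right, this step is a [2+2] cycloaddition of a ketene with a carbonyl compound to a beta-lactone. Left side, two molecules. The ketene `O=[C:5]=[CH:8]Cl` has C8 double-bonded to C5, and C5 double-bonded to an unlabelled oxygen. The aldehyde `CC(C)(C)C[CH:1]=[O:7]` has C1 double-bonded to O7. Right side, one molecule: the beta-lactone `CC(C)(C)C[C@H:1]1[C@@H:8](Cl)[C:5](=O)[O:7]1`, which has a four-membered ring. New on the product side are two bonds: C8-C1 forms between the chlorine-bearing carbon and the former aldehyde carbon, and C5-O7 forms between the ketene's central carbon and the former aldehyde oxygen. No pair of atoms comes apart as drawn. C8-C5 drops to a single bond. C1-O7 drops to a single bond. In the product, C5 is the lactone carbonyl carbon. C8 and C1 are both stereocentres there, with their configurations drawn; in the reactants, neither atom is one. Electronic energies in the gas phase are used throughout; both levels are run on one set of geometries, from B3LYP-D3(BJ)/def2-SVP; a reaction energy is the difference between the separate, relaxed molecules of the two sides. The reaction energy of this step is -38.7 kcal/mol at B3LYP-D3(BJ)/def2-SVP, -31.9 kcal/mol at B3LYP-D3(BJ)/def2-TZVP, a shift of +6.8 kcal/mol. Among the 383 steps counted for this class, the same change of level shifts the reaction energy by +6.3 kcal/mol in the median, by +5.4 kcal/mol to +7.4 kcal/mol in eight of ten; this step is among those counted and lies inside that span. As to a further step of the class, add 6.3 kcal/mol to the value at B3LYP-D3(BJ)/def2-SVP, and the result estimates its reaction energy at B3LYP-D3(BJ)/def2-TZVP; the margin is 1.1 kcal/mol, that span's farthest reach from its median; that margin is on the change of level alone. On this step: -38.7 kcal/mol plus 6.3 kcal/mol gives -32.4 kcal/mol; the value computed at B3LYP-D3(BJ)/def2-TZVP is -31.9 kcal/mol, a gap of 0.5 kcal/mol, inside the margin.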